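The case is drawn as `C[C:2](=[S:7])[O:5][c:8]1ccc(C=O)cc1>>C[C:2]([S:7][c:8]1ccc(C=O)cc1)=[O:5]`. On the left, C8 is a ring carbon of a benzene ring with an aldehyde group para to it, and it carries O5 as its only substituent outside the ring. O5 links the ring to C2, which bears a methyl group and is doubly bonded to S7.

As drawn, from left to right, this step is a 1,3 shift of an aryl group from oxygen to sulfur in O-aryl thiono compounds.

Read from the two structures, the change at C8 is an exchange of neighbours: the C8-S7 bond forms and the C8-O5 bond breaks. Around C2 the drawing shows a further change: O5-C2 rises to a double bond and C2-S7 drops to a single bond. The methyl group and the aldehyde group stand unaltered on both sides. What the drawing leaves open is the structure of the saddle point between the two ends, and the energy needed to reach it.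

How long are the two bonds at C8 at that point? The optimised saddle point has lengths of 2.25 Å for C8-S7 and 1.84 Å for C8-O5 at the transition state. The ends of the path provide the reference, with C8-O5 at 1.39 Å at the reactant end of the path and C8-S7 at 1.78 Å at the product end of the path.

The bond orders are of Wiberg's kind, in the IAO basis and the charges are IAO charges, at B3LYP-D3(BJ)/def2-SVP. How far has each bond come by the saddle point? In the calculation, C8-S7 has covered 55% of the way to its product bond order at the transition state, and C8-O5 has covered 52% of the way to its product bond order. The structure there carries a bond order of 0.57 for C8-S7 and a bond order of 0.46 for C8-O5. And at C2, where no bond to the ring is made or broken, how do the two drawn changes stand? The same structure has a bond order of 1.48 for O5-C2 and a bond order of 1.38 for C2-S7.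

Where between reactant and product does this structure lie? On the computed path, the transition state is central, with a synchronicity of 0.98 at the transition state. Along the path the bonds change in one stage.

Does charge move on the two heteroatoms as the ring crosses over? The calculation places S7 with a charge of -0.13 e at the reactant end of the path and S7 with a charge of -0.01 e at the transition state. The other heteroatom has O5 with a charge of -0.28 e at the reactant end of the path and O5 with a charge of -0.34 e at the transition state.

How high is the climb to the saddle point, and where does the step end? The setting, unless another is named: electronic energy, ωB97M-V/def2-TZVP//B3LYP-D3(BJ)/def2-SVP, the gas phase, with a barrier measured from the minimum at the reactant end of the path. The calculation arrives at a barrier that comes to 41.2 kcal/mol above the minimum at the reactant end of the path, in electronic energy at ωB97M-V/def2-TZVP//B3LYP-D3(BJ)/def2-SVP in the gas phase.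

One further question concerns the surroundings of the molecule: how does a continuum treatment bear on the barrier? At B3LYP-D3(BJ)/def2-SVP, in electronic energy, the SMD (solvation model based on density) continuum model of acetonitrile in place of the gas phase moves the barrier, counted from the reactant at its lowest located minimum, by 0.5 kcal/mol: the two values count as about the same.

For the end of the step, the computed profile has a reaction energy that comes to -11.5 kcal/mol between the minima at the two ends of the path, in electronic energy at ωB97M-V/def2-TZVP//B3LYP-D3(BJ)/def2-SVP in the gas phase.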